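The ring on the left of `N#Cc1cc[nH:3][c:6](=[O:4])n1.[OH2:7]>>N#Cc1cc[n:3][c:6]([OH:4])n1.[OH2:7]` has six members and carries a cyano group on one of its carbons. N3 bears H3, and its neighbour C6 bears O4 as a carbonyl oxygen; the other ring nitrogen, also bonded to C6, stands next to the carbon with the cyano group. The second molecule on the left is water, with O7 holding H7. In the drawing, H3-N3 and O7-H7 break, H3-O7 and O4-H7 form, and C6-O4 drops to a single bond. So O7 ends up with the former H3, O4 ends up with the former H7, and the product ring has N3 without a hydrogen and a hydroxyl group on C6.

The step drawn here, read from left to right, is a tautomerisation by a 1,3-proton shift over one relay molecule.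

What number does one quote as the barrier of this single saddle point? How far apart do the kinds of energy place it, and what does the choice of standard state do to it? And where does the step end?

Unless something else is named, barriers are counted from the separated molecules and given in electronic energy, in a conductor-like polarizable continuum model of water, at ωB97M-V/def2-TZVP//B3LYP-D3(BJ)/ma-def2-SVP (with p functions on hydrogen); the geometries were optimised in that medium too.

Start from the bare electronic energy: the calculation gives a 9.8 kcal/mol barrier at ωB97M-V/def2-TZVP//B3LYP-D3(BJ)/ma-def2-SVP (with p functions on hydrogen) in a conductor-like polarizable continuum model of water, in electronic energy, above the separated molecules. With the zero-point term included, the saddle point carries an 8.6 kcal/mol barrier at ωB97M-V/def2-TZVP//B3LYP-D3(BJ)/ma-def2-SVP (with p functions on hydrogen) in a conductor-like polarizable continuum model of water, in electronic energy with zero-point energy, above the separated molecules. Enthalpy is the next kind, with a 7.2 kcal/mol barrier at ωB97M-V/def2-TZVP//B3LYP-D3(BJ)/ma-def2-SVP (with p functions on hydrogen) in a conductor-like polarizable continuum model of water, in enthalpy, above the separated molecules.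

For free energy with harmonic modes, the computed figure is an 18.5 kcal/mol barrier at ωB97M-V/def2-TZVP//B3LYP-D3(BJ)/ma-def2-SVP (with p functions on hydrogen) in a conductor-like polarizable continuum model of water, in free energy (harmonic, 1 atm), above the separated molecules. As a shift, at B3LYP-D3(BJ)/ma-def2-SVP (with p functions on hydrogen) in a conductor-like polarizable continuum model of water, free energy (harmonic, 1 atm) in place of electronic energy raises the barrier, counted from the separated molecules, by 8.7 kcal/mol. With the low modes treated after Grimme, the saddle point stands at an 18.7 kcal/mol barrier at ωB97M-V/def2-TZVP//B3LYP-D3(BJ)/ma-def2-SVP (with p functions on hydrogen) in a conductor-like polarizable continuum model of water, in free energy (low modes after Grimme, 1 atm), above the separated molecules.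

The standard state of a free energy for dissolved molecules is the reference pressure or concentration assigned to each species, and the free energy is quoted for that reference.

On the molar standard state with harmonic modes, the step shows a 16.6 kcal/mol barrier at ωB97M-V/def2-TZVP//B3LYP-D3(BJ)/ma-def2-SVP (with p functions on hydrogen) in a conductor-like polarizable continuum model of water, in free energy (harmonic, 1 M), above the separated molecules. With the low modes after Grimme on that same standard state, the computed figure becomes a 16.8 kcal/mol barrier at ωB97M-V/def2-TZVP//B3LYP-D3(BJ)/ma-def2-SVP (with p functions on hydrogen) in a conductor-like polarizable continuum model of water, in free energy (low modes after Grimme, 1 M), above the separated molecules. As a shift, at B3LYP-D3(BJ)/ma-def2-SVP (with p functions on hydrogen) in a conductor-like polarizable continuum model of water, free energy (low modes after Grimme, 1 M) in place of electronic energy raises the barrier, counted from the separated molecules, by 7.0 kcal/mol.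

What remains is the end of the path. The step has a reaction energy of 3.9 kcal/mol at B3LYP-D3(BJ)/ma-def2-SVP (with p functions on hydrogen) in a conductor-like polarizable continuum model of water, in electronic energy, between the minima at the two ends of the path. The step has a reaction energy of 2.0 kcal/mol at ωB97M-V/def2-TZVP//B3LYP-D3(BJ)/ma-def2-SVP (with p functions on hydrogen) in a conductor-like polarizable continuum model of water, in electronic energy, between the minima at the two ends of the path.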